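What did the forecaster have in hand, and what was kept from it? It had the two drawn structures, the list of bonds that change, the method and the medium. It had no energy, no length and no bond order from the calculation.

The structures themselves say a good deal. The reactant is `CC(C)C[C@H:9]([CH:7]=[CH2:6])[O:3][C:5](C)=[CH2:2]`, and the product is `CC(C)C/[CH:9]=[CH:7]\[CH2:6][CH2:2][C:5](C)=[O:3]`. O3 links two pieces of the reactant. On one side stands C9, which carries an isobutyl group and the vinyl unit made of C7 and C6. On the other side stands C5, which carries a methyl group and the methylene end C2. On the way to the product C2-C6 forms and O3-C9 breaks. C5-O3 rises to a double bond and C9-C7 rises to a double bond. C2-C5 drops to a single bond and C7-C6 drops to a single bond. The six reacting atoms form a ring at the transition state, and on this path the ring is a boat.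

How high would somebody place the barrier from that alone? The forecaster reasoned that the methyl group on C5 should support the growing carbonyl character. It reasoned that the isobutyl group on C9 should ease the loss of the carbon-oxygen bond. Both groups were expected to bring the barrier down against an unsubstituted parent. The forecaster thought that the boat shape would cost something against a chair, and it thought that the isobutyl group on the ring would add to that cost. Its barrier was guessed by weighing these effects against each other.

What about the geometry? The forecaster expected the breaking of the carbon-oxygen bond to run before the making of the carbon-carbon bond. The new bond should therefore still be long at the saddle point, and the old one should already be stretched. The forecaster judged that a partly advanced breaking, a remote making and a strong release of energy would place the transition state in the middle of the path.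

Now each question needs its number, geometry to begin with. How long is the new bond at the saddle point? The optimised structure has C2-C6 at 2.44 Å at the transition state, against C2-C6 at 1.55 Å at the product end of the path. For this distance, the blind forecast of 2.35 Å for C2-C6 at the transition state was 0.09 Å too short, which counts as a hit.

And the bond to oxygen? It starts as O3-C9 at 1.44 Å at the reactant end of the path, and the saddle point shows O3-C9 at 1.97 Å at the transition state. The forecast of 2.00 Å for O3-C9 was 0.03 Å too long, which counts as a hit.

Lengths alone do not tell how far a bond has changed, and a second measure has to be defined: bond orders are Wiberg bond orders in the IAO basis and charges are IAO charges, at B3LYP-D3(BJ)/def2-SVP. By that measure C2-C6 has covered 28% of the way to its product bond order at the transition state, and O3-C9 has covered 58% of the way to its product bond order. The calculation adds that on average the two forming and breaking bonds stand at 43% of their change in bond order. On where the saddle point lies along the path, the blind forecast that the transition state would be central holds: the saddle point is central.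

The energy remains, and an energy means nothing until its convention is fixed. Here barriers are counted from the reactant at its lowest located minimum; unless something else is named they are given in electronic energy, in the gas phase, at ωB97M-V/def2-TZVP//B3LYP-D3(BJ)/def2-SVP. What does the path lead to? The computed balance is a -18.9 kcal/mol reaction energy in electronic energy between the separate, relaxed molecules of the two sides at ωB97M-V/def2-TZVP//B3LYP-D3(BJ)/def2-SVP in the gas phase. What has to be climbed to get there? The boat saddle point stands for a barrier of 36.1 kcal/mol in electronic energy above the reactant at its lowest located minimum at ωB97M-V/def2-TZVP//B3LYP-D3(BJ)/def2-SVP in the gas phase. Set against that figure, the blind forecast of 32.0 kcal/mol for the barrier in electronic energy above the reactant at its lowest located minimum at ωB97M-V/def2-TZVP//B3LYP-D3(BJ)/def2-SVP in the gas phase was 4.1 kcal/mol too low.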